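As drawn, the first reactant, `C[C:2]#[N+:3][CH2-:9]`, carries a methyl group on C2, a formal positive charge on N3 and a formal negative charge on the terminal methylene carbon C9. The second reactant, `O=[N+]([O-])/[CH:5]=[CH:8]/C1CC1`, is an alkene with a nitro group on C5 and a cyclopropyl ring on C8, the two groups on opposite sides of the double bond. In the product, `C[C:2]1=[N:3][CH2:9][C@@H:8](C2CC2)[C@@H:5]1[N+](=O)[O-]`, C2-C5 and C9-C8 are new bonds, and the atoms C2, N3, C9, C8 and C5 make up a ring. C5-C8 drops to a single bond, and C2-N3 drops from a triple to a double bond.

The whole change is treated here as one step over one saddle point. How high is that saddle point, and how does the answer depend on what is meant by height? A convention comes before any value: the level is ωB97M-V/def2-TZVP//B3LYP-D3(BJ)/def2-SVP in the gas phase and the energies are given in electronic energy, unless something else is named; a barrier is counted from the separated molecules.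

With that convention, the starting value is a barrier in electronic energy above the separated molecules at ωB97M-V/def2-TZVP//B3LYP-D3(BJ)/def2-SVP in the gas phase that comes to -0.3 kcal/mol. Adding the vibrational ground-state term leads to a barrier in electronic energy with zero-point energy above the separated molecules at ωB97M-V/def2-TZVP//B3LYP-D3(BJ)/def2-SVP in the gas phase that comes to 0.7 kcal/mol. The thermal step beyond it leaves a barrier in enthalpy above the separated molecules at ωB97M-V/def2-TZVP//B3LYP-D3(BJ)/def2-SVP in the gas phase that comes to 0.3 kcal/mol. What happens on passing to a free energy? The harmonic treatment arrives at a barrier in free energy (harmonic, 1 atm) above the separated molecules at ωB97M-V/def2-TZVP//B3LYP-D3(BJ)/def2-SVP in the gas phase that comes to 13.3 kcal/mol. For the same saddle point, a changed handling of the low modes yields a barrier in free energy (low modes after Grimme, 1 atm) above the separated molecules at ωB97M-V/def2-TZVP//B3LYP-D3(BJ)/def2-SVP in the gas phase that comes to 13.8 kcal/mol.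

One choice remains within the free energy. The standard state of a free energy for dissolved species is a fixed reference concentration of each species, in place of the fixed reference pressure used for a gas. After conversion to it, the calculation has a barrier in free energy (low modes after Grimme, 1 M) above the separated molecules at ωB97M-V/def2-TZVP//B3LYP-D3(BJ)/def2-SVP in the gas phase that comes to 11.9 kcal/mol.

What do other levels make of the same geometries? Set side by side, with the saddle point and the minima on both sides kept as optimised at B3LYP-D3(BJ)/def2-SVP, the barrier in electronic energy above the separated molecules in the gas phase comes to -3.9 kcal/mol at B3LYP-D3(BJ)/def2-SVP, 3.9 kcal/mol at B3LYP/6-31G(d), -0.4 kcal/mol at ωB97X-D/6-311+G(d,p), 1.1 kcal/mol at ωB97X-D/def2-TZVP and -0.3 kcal/mol at ωB97M-V/def2-TZVP. Against the level of the geometry itself, going from B3LYP-D3(BJ)/def2-SVP to B3LYP/6-31G(d)//B3LYP-D3(BJ)/def2-SVP, in electronic energy in the gas phase, raises the barrier, counted from the separated molecules, by 7.8 kcal/mol. Likewise, going from B3LYP-D3(BJ)/def2-SVP to ωB97X-D/6-311+G(d,p)//B3LYP-D3(BJ)/def2-SVP, in electronic energy in the gas phase, raises the barrier, counted from the separated molecules, by 3.4 kcal/mol. With the other basis, going from B3LYP-D3(BJ)/def2-SVP to ωB97X-D/def2-TZVP//B3LYP-D3(BJ)/def2-SVP, in electronic energy in the gas phase, raises the barrier, counted from the separated molecules, by 5.0 kcal/mol.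

The medium is the last variable. For the first continuum, going from the gas phase to a conductor-like polarizable continuum model of toluene at B3LYP-D3(BJ)/def2-SVP, in electronic energy, moves the barrier, counted from the separated molecules, by 0.7 kcal/mol, which counts as about the same. In the second description of that solvent, going from the gas phase to the SMD (solvation model based on density) continuum model of toluene at B3LYP-D3(BJ)/def2-SVP, in electronic energy, raises the barrier, counted from the separated molecules, by 1.7 kcal/mol. Turning to acetonitrile, going from the gas phase to a conductor-like polarizable continuum model of acetonitrile at B3LYP-D3(BJ)/def2-SVP, in electronic energy, raises the barrier, counted from the separated molecules, by 1.1 kcal/mol. Finally, going from the gas phase to the SMD (solvation model based on density) continuum model of acetonitrile at B3LYP-D3(BJ)/def2-SVP, in electronic energy, raises the barrier, counted from the separated molecules, by 2.0 kcal/mol.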